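Question: how high is the barrier of the cycloaddition `C=CC[N+:4](=[CH2:7])[O-:3].C=CC[CH:9]=[CH2:5]>>C=CC[N:4]1[CH2:7][CH2:5][C@H:9](CC=C)[O:3]1`, and what must be named along with the number?

Start with the drawn structures. In `C=CC[N+:4](=[CH2:7])[O-:3]` the nitrogen N4 bears an allyl group, the negatively charged oxygen O3 and the methylene carbon C7, which carries only hydrogens. In `C=CC[CH:9]=[CH2:5]` the terminal methylene C5 is double-bonded to C9, and C9 carries an allyl group. The product `C=CC[N:4]1[CH2:7][CH2:5][C@H:9](CC=C)[O:3]1` is a saturated ring of five atoms. C7-C5 forms and O3-C9 forms in the same step. C7-N4 drops to a single bond, and C5-C9 drops to a single bond. At the transition state the reacting atoms form a ring of five atoms, in the endo shape.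

The forecaster reasoned that the unsubstituted carbon end of the dipole would meet little resistance on its way to the alkene. It reasoned that the alkyl group on the alkene would give no strong polarization, so that the alkene should count as unactivated. From this a barrier typical of such additions in the gas phase was expected. The forecaster argued that two pi bonds would be traded for two sigma bonds in a relaxed ring, so that much energy should be released.

A convention comes before any number: energies are given in electronic energy at ωB97M-V/def2-TZVP//B3LYP-D3(BJ)/def2-SVP in the gas phase, unless something else is named, and a barrier is counted from the separated molecules. For the saddle point the calculation finds a barrier of 12.6 kcal/mol in electronic energy above the separated molecules at ωB97M-V/def2-TZVP//B3LYP-D3(BJ)/def2-SVP in the gas phase. On the height of the climb, the blind forecast of 13.5 kcal/mol for the barrier in electronic energy above the separated molecules at ωB97M-V/def2-TZVP//B3LYP-D3(BJ)/def2-SVP in the gas phase was 0.9 kcal/mol too high, which counts as a hit. The whole step has a -37.0 kcal/mol reaction energy in electronic energy between the separate, relaxed molecules of the two sides at ωB97M-V/def2-TZVP//B3LYP-D3(BJ)/def2-SVP in the gas phase. The blind forecast of -33.0 kcal/mol for the reaction energy in electronic energy between the separate, relaxed molecules of the two sides at ωB97M-V/def2-TZVP//B3LYP-D3(BJ)/def2-SVP in the gas phase was 4.0 kcal/mol too high.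

Now the kind of energy. With vibrations included, the same saddle point stands at a barrier of 14.2 kcal/mol in electronic energy with zero-point energy above the separated molecules at ωB97M-V/def2-TZVP//B3LYP-D3(BJ)/def2-SVP in the gas phase. The next kind yields a barrier of 13.5 kcal/mol in enthalpy above the separated molecules at ωB97M-V/def2-TZVP//B3LYP-D3(BJ)/def2-SVP in the gas phase. The free energy brings a barrier of 26.4 kcal/mol in free energy (harmonic, 1 atm) above the separated molecules at ωB97M-V/def2-TZVP//B3LYP-D3(BJ)/def2-SVP in the gas phase. In the treatment of low modes after Grimme, the entropy of each vibration lies between that of a harmonic oscillator and that of a free rotor, closer to the rotor the softer the vibration, while zero-point energy and enthalpy stay harmonic. This treatment leads to a barrier of 27.1 kcal/mol in free energy (low modes after Grimme, 1 atm) above the separated molecules at ωB97M-V/def2-TZVP//B3LYP-D3(BJ)/def2-SVP in the gas phase. Changing the standard state leaves a barrier of 25.2 kcal/mol in free energy (low modes after Grimme, 1 M) above the separated molecules at ωB97M-V/def2-TZVP//B3LYP-D3(BJ)/def2-SVP in the gas phase.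

Finally the starting point of the count. The two partners form a complex, and from it the calculation has a barrier of 16.7 kcal/mol in electronic energy above the complex of the two partners at ωB97M-V/def2-TZVP//B3LYP-D3(BJ)/def2-SVP in the gas phase. In free energy the same zero means a barrier of 19.5 kcal/mol in free energy (low modes after Grimme, 1 M) above the complex of the two partners at ωB97M-V/def2-TZVP//B3LYP-D3(BJ)/def2-SVP in the gas phase.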